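Let us start with the bonds, on this drawing: `C[C:11](=[CH2:4])/[CH:8]=[CH:9]\[CH:2]=[CH:7]/[C:5](Cl)=[CH2:6]>>C/[C:11]1=[CH:8]/[CH:9]=[CH:2]\[CH:7]=[C:5](\Cl)[CH2:6][CH2:4]1`. One bond forms, C4-C6, between the two methylene ends of the chain, and none breaks. Each of C4-C11, C8-C9, C2-C7 and C5-C6 drops to a single bond. Each of C11-C8, C9-C2 and C7-C5 rises to a double bond. C11 carries the methyl group and C5 carries the chlorine. The ring as drawn holds eight carbon atoms.

As drawn, from left to right, this step is an 8 pi electrocyclic ring closure of an octatetraene. The barrier is counted from the lowest conformer of the tetraene; the reactant end of the computed path is a coiled form of the chain that lies above that conformer, so a height counted from that end is smaller and is not the barrier of the reaction.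

Now someone at the back asks for the barrier, and we have questions of our own. Height above what? Height in which kind of energy, and from which method? We fix our terms on the board: unless the sentence names something else, read every energy as electronic energy at ωB97M-V/def2-TZVP on geometries from B3LYP-D3(BJ)/def2-SVP in the gas phase and every barrier as measured from the reactant at its lowest located minimum. Under that convention, the calculation gives a barrier of 9.6 kcal/mol at ωB97M-V/def2-TZVP//B3LYP-D3(BJ)/def2-SVP in the gas phase, in electronic energy, above the reactant at its lowest located minimum.

Let us walk along the kinds of energy, one at a time. With the vibrational ground state included, we write a barrier of 9.4 kcal/mol at ωB97M-V/def2-TZVP//B3LYP-D3(BJ)/def2-SVP in the gas phase, in electronic energy with zero-point energy, above the reactant at its lowest located minimum. At the geometry's own level, going from electronic energy to electronic energy with zero-point energy at B3LYP-D3(BJ)/def2-SVP in the gas phase moves the barrier, counted from the reactant at its lowest located minimum, by 0.2 kcal/mol: the two values count as about the same.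

The next entry on our board is the enthalpy. The enthalpy of activation is the difference in enthalpy between the transition state and the reactant, with the vibrational and thermal terms counted at both ends. For this step we write a barrier of 8.8 kcal/mol at ωB97M-V/def2-TZVP//B3LYP-D3(BJ)/def2-SVP in the gas phase, in enthalpy, above the reactant at its lowest located minimum. Beside it, going from electronic energy to enthalpy at B3LYP-D3(BJ)/def2-SVP in the gas phase moves the barrier, counted from the reactant at its lowest located minimum, by 0.8 kcal/mol: the two values count as about the same.

Then comes free energy, with every mode treated as harmonic, and the board shows a barrier of 11.3 kcal/mol at ωB97M-V/def2-TZVP//B3LYP-D3(BJ)/def2-SVP in the gas phase, in free energy (harmonic, 1 atm), above the reactant at its lowest located minimum. Next to that, going from electronic energy to free energy (harmonic, 1 atm) at B3LYP-D3(BJ)/def2-SVP in the gas phase raises the barrier, counted from the reactant at its lowest located minimum, by 1.7 kcal/mol. What happens when we handle the low modes differently? The calculation then has a barrier of 10.3 kcal/mol at ωB97M-V/def2-TZVP//B3LYP-D3(BJ)/def2-SVP in the gas phase, in free energy (low modes after Grimme, 1 atm), above the reactant at its lowest located minimum. Alongside it, going from electronic energy to free energy (low modes after Grimme, 1 atm) at B3LYP-D3(BJ)/def2-SVP in the gas phase moves the barrier, counted from the reactant at its lowest located minimum, by 0.7 kcal/mol: the two values count as about the same. And the standard state? One column now reads a barrier of 11.3 kcal/mol at ωB97M-V/def2-TZVP//B3LYP-D3(BJ)/def2-SVP in the gas phase, in free energy (harmonic, 1 M), above the reactant at its lowest located minimum. The other column reads a barrier of 10.3 kcal/mol at ωB97M-V/def2-TZVP//B3LYP-D3(BJ)/def2-SVP in the gas phase, in free energy (low modes after Grimme, 1 M), above the reactant at its lowest located minimum.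

We wipe that part of the board, keep the structures exactly as they are, and change the method. Level after level on the same structures (the saddle point and the minima on both sides, from B3LYP-D3(BJ)/def2-SVP), the barrier in electronic energy above the reactant at its lowest located minimum in the gas phase reads 7.3 kcal/mol at B3LYP-D3(BJ)/def2-SVP, 8.0 kcal/mol at M06-2X/6-311+G(d,p), 9.3 kcal/mol at M06-2X/def2-TZVP, 8.1 kcal/mol at ωB97X-D/def2-SVP and 9.6 kcal/mol at ωB97M-V/def2-TZVP. Taking these one by one, from B3LYP-D3(BJ)/def2-SVP to M06-2X/6-311+G(d,p)//B3LYP-D3(BJ)/def2-SVP the barrier, counted from the reactant at its lowest located minimum, moves by 0.7 kcal/mol: the two values count as about the same; both barriers are in electronic energy in the gas phase. The next comparison runs the same way: from B3LYP-D3(BJ)/def2-SVP to M06-2X/def2-TZVP//B3LYP-D3(BJ)/def2-SVP the barrier, counted from the reactant at its lowest located minimum, rises by 2.0 kcal/mol; both barriers are in electronic energy in the gas phase. We add one more line to the board: from B3LYP-D3(BJ)/def2-SVP to ωB97X-D/def2-SVP//B3LYP-D3(BJ)/def2-SVP the barrier, counted from the reactant at its lowest located minimum, moves by 0.8 kcal/mol: the two values count as about the same; both barriers are in electronic energy in the gas phase.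

Where does the step lead, once the chain has closed to the ring? The step shows a -25.0 kcal/mol reaction energy at B3LYP-D3(BJ)/def2-SVP in the gas phase, in electronic energy, between the minima at the two ends of the path. It also shows a -27.3 kcal/mol reaction energy at ωB97M-V/def2-TZVP//B3LYP-D3(BJ)/def2-SVP in the gas phase, in electronic energy, between the minima at the two ends of the path.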